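Which of its two orientations gives `N#CC#[N+][O-]` the lower barrier in adding across the ring double bond of `COC1=CCCC1=O`, and what separates the two transition states?

Start with the labelled structures. In `N#C[C:8]#[N+:2][O-:9]` the atoms are joined in the order cyano group, C8, N2, O9. C8 carries the cyano group and is triply bonded to N2. N2 bears the formal positive charge, and O9 is the terminal atom with the formal negative charge. The atoms that take up new bonds are C8 and O9. In `CO[C:4]1=[CH:3]CCC1=O` the five-membered ring holds a double bond between C3 and C4. C4 carries the methoxy group and is bonded directly to the ring carbonyl carbon. C3 carries one hydrogen and is bonded to a ring methylene group. The two ends of the double bond are substituted differently, and the two ends of the reacting chain are different atoms. Two orientations therefore exist.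

Path 1 joins C8 to C4 and O9 to C3: `N#C[C:8]#[N+:2][O-:9].CO[C:4]1=[CH:3]CCC1=O>>CO[C@:4]12C(=O)CC[C@H:3]1[O:9][N:2]=[C:8]2C#N`. Path 2 joins C8 to C3 and O9 to C4: `N#C[C:8]#[N+:2][O-:9].CO[C:4]1=[CH:3]CCC1=O>>CO[C@@:4]12C(=O)CC[C@@H:3]1[C:8](C#N)=[N:2][O:9]2`. Two new bonds form on each path. On both, C3-C4 drops to a single bond and C8-N2 drops to a double bond. In the product of path 1, C4 carries one oxygen and is bonded to C8. In the product of path 2, C4 carries two oxygens, the methoxy oxygen and O9. In each transition state the reacting atoms form a ring of five atoms.

The forecaster reasoned that the cyano group would withdraw electrons from C8 and make it the electrophilic end of the dipole. It reasoned that O9 would be the nucleophilic end. The forecaster argued that the methoxy group on C4 would load electron density onto C3. The forecaster reasoned that C3 would then behave as the nucleophilic end of the double bond. It thought that C4 would be able to stabilize developing positive character. The forecaster expected that C8 would pair with C3 and that O9 would go to C4. It judged that path 1 would be mismatched at both ends. The forecaster expected that path 2 would have the lower barrier. It guessed a value for the gap between the two barriers as well.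

Energies are given in electronic energy at ωB97M-V/def2-TZVP//B3LYP-D3(BJ)/def2-SVP in the gas phase, unless something else is named, and a barrier is counted from the separated molecules. The blind forecast that path 2 would have the lower barrier holds: the barrier in electronic energy above the separated molecules at ωB97M-V/def2-TZVP//B3LYP-D3(BJ)/def2-SVP in the gas phase on path 2, 11.1 kcal/mol, is lower than that on path 1, 16.5 kcal/mol. On the size of that gap, the blind forecast of 3.5 kcal/mol for the gap by which path 2 would lie below the other, both barriers taken in electronic energy above the separated molecules at ωB97M-V/def2-TZVP//B3LYP-D3(BJ)/def2-SVP in the gas phase, came out 1.9 kcal/mol too small, which counts as a hit.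

What do the new bonds look like at each saddle point? By bond order is meant the Wiberg bond order in the IAO basis, at B3LYP-D3(BJ)/def2-SVP. On path 1 the new carbon-carbon bond is C8-C4 and the new carbon-oxygen bond is O9-C3. Path 1 has lengths of 2.30 Å for C8-C4 and 2.18 Å for O9-C3 at the transition state of path 1. C8-C4 stands at 26% of its change in bond order, and O9-C3 stands at 30% of its change in bond order. On path 2 the new carbon-carbon bond is C8-C3 and the new carbon-oxygen bond is O9-C4. Path 2 shows lengths of 2.23 Å for C8-C3 and 2.66 Å for O9-C4 at the transition state of path 2. C8-C3 stands at 27% of its change in bond order, and O9-C4 stands at 11% of its change in bond order.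

Now the two barriers side by side. The barrier in electronic energy above the separated molecules at ωB97M-V/def2-TZVP//B3LYP-D3(BJ)/def2-SVP in the gas phase of path 2 lies 5.4 kcal/mol below that of path 1. Path 2 is favoured over path 1, of the paths computed.

How evenly do the two new bonds develop on each path? O9-C3 and C8-C4 are about equally far along at the transition state of path 1, and C8-C3 is further along than O9-C4 at the transition state of path 2. As for the position along the path, the transition state is early in both paths. Turning to the products, the reaction energy in electronic energy between the separate, relaxed molecules of the two sides at ωB97M-V/def2-TZVP//B3LYP-D3(BJ)/def2-SVP in the gas phase on path 1, -42.0 kcal/mol, is higher than that on path 2, -48.9 kcal/mol. Finally, the barrier in electronic energy above the separated molecules at B3LYP-D3(BJ)/def2-SVP in the gas phase on path 1, 11.5 kcal/mol, is higher than that on path 2, 5.2 kcal/mol.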